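`c1c[o:1][c:3](c1C)[C:2](=[O:6])[NH:5][c:4]1[cH:8]cc(cn1)N1C(=O)c2ccccc2C1=O`

A: Which rings does this molecule hold, and how are they joined?

B: A furan with a methyl group on the carbon beside C3 is joined through C3 to the carbonyl carbon C2. C2 carries O6 and N5, and N5 carries H5 and C4 of a pyridine ring. On the carbon opposite C4, that pyridine bears the nitrogen of a phthalimide. `c1c[o:1][c:3](c1C)[C:2](=[O:6])[NH:5][c:4]1[cH:8]cc(cn1)N1C(=O)c2ccccc2C1=O`

A: What moves?

B: No bond forms or breaks: this is a rotation about the carbon-nitrogen bond of an N-aryl amide. The axis is C2-N5, with the carbonyl and furan at one end, and H5 and the pyridine at the other. In the starting form H5 stands on the side of O6, and in the final form C4 does.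

A: Where do the numbers come from?

B: OrbMol v2 (a neural network potential) supplied both geometries and energies.

A: What was forecast from the drawing alone?

B: The forecaster read H5 on the carbonyl side as placing the pyridine ring on the furan's side, the crowded, less favoured form of a secondary amide, and judged the motion downhill overall. In the final form the forecaster saw the ring lying flat with the amide, the hydrogen at C8 touching O6, H5 pointing toward O1 for a weak attractive contact, and the pyridine nitrogen turned away from O6 with the dipoles opposed. The starting form, the forecaster reasoned, had to twist its ring away from the furan, losing conjugation and those contacts, and the gas phase left the dipoles unscreened. At the top of the barrier the forecaster pictured the nitrogen-to-carbonyl resonance broken, a resonance already weakened by the electron-poor pyridine ring, further depleted by the phthalimide, and by the furan donating into the carbonyl. The forecaster estimated the climb from the stable final form first, then subtracted the gap to reach the climb from the higher-lying starting form. C2-N5 was pictured losing its partial double-bond character and stretching toward a single bond, with N5 somewhat pyramidal.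

A: What did the calculation give for the energy?

B: Barriers start from the starting minimum, in gas-phase electronic energy. The profile has a barrier of 9.6 kcal/mol. The path was traced from a single starting conformer. For the barrier the forecast stood at 10.0 kcal/mol, 0.4 kcal/mol too high.

A: And the overall energy change?

B: The end lies 7.2 kcal/mol below the start. The profile also holds a return barrier of 16.8 kcal/mol. The forecast of -7.0 kcal/mol for end minus start came out 0.2 kcal/mol too high.

A: What happens along the axis?

B: At the top of the barrier C2-N5 comes to 1.44 Å; it is 1.38 Å in the starting form and 1.37 Å in the final form. For the axis at the transition state the guess, 1.44 Å, equals what was computed. The total of the bond angles around N5 goes from 359° in the starting form to about 345° at the top of the barrier and to 360° in the final form. C2-C3 goes from 1.47 Å through 1.45 Å at the top of the barrier to 1.47 Å.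

A: How do the groups on the axis turn?

B: In the starting form the dihedral angle O6-C2-N5-H5 is about 15°, at the top of the barrier 71°, in the final form about 180°. At the top of the barrier the dihedral angle O6-C2-N5-C4 comes to -66°; it is about -155° in the starting form and about 0° in the final form. At the top of the barrier H5 and C4 straddle the carbonyl plane and lean toward O6. The twist about N5-C4 (zero when flat) goes from about 20° in the starting form to about 30° at the top of the barrier and to about 0° in the final form.

A: What stands behind these energies?

B: The potential approximates ωB97M-V/def2-TZVPD.

A: And the contact with the furan oxygen?

B: H5···O1 is 3.3 Å at the top of the barrier, against 3.8 Å in the starting form and 2.2 Å in the final form.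

A: Which paths were followed?

B: Only one of the two paths over the top was computed.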